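Start with the drawing, since it shows what a chemist would check first: `C[C:7](C)=[CH:9][CH:1]=[O:2].CS/[CH:8]=[CH:4]/C>>CS[C@@H:8]1[O:2][CH:1]=[CH:9][C:7](C)(C)[C@H:4]1C`. On the aldehyde, C7 carries two methyl groups and is double-bonded to C9, and C9 is joined to the aldehyde carbon C1, which carries O2. On the other partner, C8 carries the methylthio group and C4 carries a methyl group, and each of these two carbons keeps one hydrogen. Two bonds form, C7-C4 and O2-C8, and a six-membered ring closes. C9-C1 rises to a double bond. C7-C9, C1-O2 and C4-C8 each drop to a single bond. In the product, C8 has both sulfur and the ring oxygen on it, C7 keeps its two methyl groups, and C4 keeps its methyl group.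

The step drawn here, read from left to right, is a hetero-Diels-Alder reaction of a heterodiene with an alkene. The donor group on the alkene sits under the heterodiene's two inner atoms, and the group on the alkene's other carbon points away from them.

From these structures alone, how hard should the step be? The forecaster reasoned that C8 could carry some positive charge with help from the sulfur. That help should bring the barrier below that of a plain alkene. The methyl groups on C7 and C4 would push the other way and raise the barrier. For the energy of the whole step, the forecaster reasoned that turning two pi bonds into two sigma bonds should release plenty. It expected the lost carbonyl conjugation and the heavily substituted product ring to take part of that gain back.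

Turning to the calculation, the level is ωB97M-V/def2-TZVP//B3LYP-D3(BJ)/def2-SVP in the gas phase, the energies are given in electronic energy and a barrier is counted from the separated molecules, unless something else is named. This exo saddle point (exo with respect to the methyl group on C4, not the donor), with the reacting atoms in a ring of six, has a barrier that comes to 23.6 kcal/mol above the separated molecules, in electronic energy at ωB97M-V/def2-TZVP//B3LYP-D3(BJ)/def2-SVP in the gas phase. The blind forecast of 22.0 kcal/mol for the barrier in electronic energy above the separated molecules at ωB97M-V/def2-TZVP//B3LYP-D3(BJ)/def2-SVP in the gas phase lies 1.6 kcal/mol under the calculated value and counts as a hit.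

A synthetic chemist should also know how much that figure depends on the method. So keep the geometries as they are and swap only the method used for the energy. With the saddle point and the minima on both sides kept as optimised at B3LYP-D3(BJ)/def2-SVP, the barrier in electronic energy above the separated molecules in the gas phase comes to 18.4 kcal/mol at B3LYP-D3(BJ)/def2-SVP, 22.1 kcal/mol at B3LYP-D3(BJ)/def2-TZVP, 21.6 kcal/mol at M06-2X/6-31G(d), 16.2 kcal/mol at PBE0-D3(BJ)/def2-SVP and 23.6 kcal/mol at ωB97M-V/def2-TZVP. Taking the methods one at a time, from B3LYP-D3(BJ)/def2-SVP to B3LYP-D3(BJ)/def2-TZVP//B3LYP-D3(BJ)/def2-SVP the barrier, counted from the separated molecules, rises by 3.7 kcal/mol; both barriers are in electronic energy in the gas phase. Next, from B3LYP-D3(BJ)/def2-SVP to M06-2X/6-31G(d)//B3LYP-D3(BJ)/def2-SVP the barrier, counted from the separated molecules, rises by 3.2 kcal/mol; both barriers are in electronic energy in the gas phase. Then, from B3LYP-D3(BJ)/def2-SVP to PBE0-D3(BJ)/def2-SVP//B3LYP-D3(BJ)/def2-SVP the barrier, counted from the separated molecules, falls by 2.2 kcal/mol; both barriers are in electronic energy in the gas phase.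

Now to where the step leads. The path ends with a reaction energy that comes to -21.6 kcal/mol between the minima at the two ends of the path, in electronic energy at ωB97M-V/def2-TZVP//B3LYP-D3(BJ)/def2-SVP in the gas phase. The same path also has a reaction energy that comes to -15.1 kcal/mol between the minima at the two ends of the path, in electronic energy at B3LYP-D3(BJ)/def2-SVP in the gas phase. The two sides also show a reaction energy that comes to -27.4 kcal/mol between the separate, relaxed molecules of the two sides, in electronic energy at ωB97M-V/def2-TZVP//B3LYP-D3(BJ)/def2-SVP in the gas phase. As for the energy of the whole step, the blind forecast of -17.0 kcal/mol for the reaction energy in electronic energy between the separate, relaxed molecules of the two sides at ωB97M-V/def2-TZVP//B3LYP-D3(BJ)/def2-SVP in the gas phase lies 10.4 kcal/mol over the calculated value.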